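`[N-:7]=[N+:4]=[O:2].CC(=O)OCC[C:3]#[CH:1]`

The bonds to be made, O2-C1 and N7-C3, stand in the reaction `[N-:7]=[N+:4]=[O:2].CC(=O)OCC[C:3]#[CH:1]>>CC(=O)OCC[c:3]1[n:7][n:4][o:2][cH:1]1`. The step drawn here, read from left to right, is a 1,3-dipolar cycloaddition of nitrous oxide to an alkyne. Nitrous oxide, `[N-:7]=[N+:4]=[O:2]`, is a chain of three atoms: N4 in the middle carries the formal positive charge, N7 at one end carries the formal negative charge, and O2 at the other end has no formal charge. The partner, `CC(=O)OCC[C:3]#[CH:1]`, is an acetate ester whose alcohol part is a chain of four carbons ending in a terminal alkyne. C1 is the terminal alkyne carbon and bears one hydrogen, while C3 bears a chain of two methylene groups that ends at the ester oxygen. The oxygen end of nitrous oxide is joined to the carbon with the hydrogen, and its nitrogen end to the carbon with the chain. At the saddle point the reacting atoms form a ring of five atoms. The product, `CC(=O)OCC[c:3]1[n:7][n:4][o:2][cH:1]1`, is an oxadiazole with no formal charges. O2-N4 and N4-N7, each drawn double in nitrous oxide, and C1-C3, drawn triple in the alkyne, are all ring bonds in it. The geometries are those optimised in the gas phase, and a solvent model enters by single-point energies on them; every barrier here is an electronic energy at B3LYP-D3(BJ)/def2-SVP; the zero of every barrier is the separated molecules. This step has a barrier of 23.5 kcal/mol in the gas phase and one of 24.7 kcal/mol in a conductor-like polarizable continuum model of acetonitrile, and the shift is +1.2 kcal/mol. Looking at all 99 counted steps of this class, this change of medium moves the barrier by +1.7 kcal/mol in the median; +1.3 kcal/mol to +2.3 kcal/mol covers eight of ten steps; this step is one of the counted; it lies below that span. For a further step that belongs to this class, its barrier in the gas phase plus 1.7 kcal/mol stands for the one in the conductor-like model of acetonitrile; the margin on that is 0.6 kcal/mol (so far does the span reach from its median); such a margin leaves the continuum model's own error aside. Worked through for this step, 23.5 kcal/mol plus 1.7 kcal/mol equals 25.2 kcal/mol; the barrier computed in the conductor-like model of acetonitrile is 24.7 kcal/mol; the gap, 0.5 kcal/mol, lies inside the margin; with nothing added the gap would be 1.2 kcal/mol; the margin goes by the span's longer side, so a step past the end that lies nearer the median may still be inside it.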